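In the reaction `O[O-:5].C[S+:9](C)[CH2:3]C1CC1>>O[O:5][CH2:3]C1CC1.C[S:9]C`, the methylene carbon C3 carries a cyclopropyl ring and the positively charged sulfur S9, and S9 also bears two methyl groups. The formal negative charge of the other partner stands on O5, which is bonded to a second oxygen that holds the hydrogen. Across the arrow, the O5-C3 bond forms and the C3-S9 bond breaks. The cyclopropyl ring stays on C3, and the sulfur departs as the neutral sulfide `CSC`. As drawn, from left to right, this step is a bimolecular nucleophilic substitution at an onium salt by an anion.

How high is the saddle point of this step? Which kind of energy does that height refer to, and from which zero is it counted? The setting, unless another is named: electronic energy, ωB97M-V/def2-TZVP//B3LYP-D3(BJ)/ma-def2-SVP (with p functions on hydrogen), a conductor-like polarizable continuum model of acetonitrile, with a barrier measured from the separated molecules; the geometries were optimised in that medium too. The calculation assigns the step a 7.8 kcal/mol barrier above the separated molecules, in electronic energy at ωB97M-V/def2-TZVP//B3LYP-D3(BJ)/ma-def2-SVP (with p functions on hydrogen) in a conductor-like polarizable continuum model of acetonitrile.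

Bare electronic energy is the point of departure for the other kinds. Zero-point energy is the vibrational energy that a molecule keeps even in its lowest quantum state. With that term included, the step has a 7.8 kcal/mol barrier above the separated molecules, in electronic energy with zero-point energy at ωB97M-V/def2-TZVP//B3LYP-D3(BJ)/ma-def2-SVP (with p functions on hydrogen) in a conductor-like polarizable continuum model of acetonitrile. Enthalpy is the next kind, and here the step has a 7.8 kcal/mol barrier above the separated molecules, in enthalpy at ωB97M-V/def2-TZVP//B3LYP-D3(BJ)/ma-def2-SVP (with p functions on hydrogen) in a conductor-like polarizable continuum model of acetonitrile. Turning to free energy, the calculation arrives at a 17.7 kcal/mol barrier above the separated molecules, in free energy (harmonic, 1 atm) at ωB97M-V/def2-TZVP//B3LYP-D3(BJ)/ma-def2-SVP (with p functions on hydrogen) in a conductor-like polarizable continuum model of acetonitrile. The treatment of the low modes is the next choice, and it brings an 18.3 kcal/mol barrier above the separated molecules, in free energy (low modes after Grimme, 1 atm) at ωB97M-V/def2-TZVP//B3LYP-D3(BJ)/ma-def2-SVP (with p functions on hydrogen) in a conductor-like polarizable continuum model of acetonitrile. The standard state comes last, with a 16.4 kcal/mol barrier above the separated molecules, in free energy (low modes after Grimme, 1 M) at ωB97M-V/def2-TZVP//B3LYP-D3(BJ)/ma-def2-SVP (with p functions on hydrogen) in a conductor-like polarizable continuum model of acetonitrile. For the harmonic treatment, the same standard state brings a 15.8 kcal/mol barrier above the separated molecules, in free energy (harmonic, 1 M) at ωB97M-V/def2-TZVP//B3LYP-D3(BJ)/ma-def2-SVP (with p functions on hydrogen) in a conductor-like polarizable continuum model of acetonitrile.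

From where is the climb counted? Two partners offer two zeros: the separated molecules and the complex that they form. Counted from that complex, the step has an 18.8 kcal/mol barrier above the complex of the two partners, in electronic energy at ωB97M-V/def2-TZVP//B3LYP-D3(BJ)/ma-def2-SVP (with p functions on hydrogen) in a conductor-like polarizable continuum model of acetonitrile. The same zero in another kind of energy gives an 18.1 kcal/mol barrier above the complex of the two partners, in free energy (low modes after Grimme, 1 atm) at ωB97M-V/def2-TZVP//B3LYP-D3(BJ)/ma-def2-SVP (with p functions on hydrogen) in a conductor-like polarizable continuum model of acetonitrile. Counted from the complex of the two partners the barrier in electronic energy at B3LYP-D3(BJ)/ma-def2-SVP (with p functions on hydrogen) in a conductor-like polarizable continuum model of acetonitrile is 7.7 kcal/mol higher than counted from the separated molecules. One caution: in a basis of this size each partner borrows the other's basis functions once the two are close, which lowers the complex and the transition state by a few kcal/mol against the separated molecules (basis-set superposition).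

The step has a reaction energy of -29.8 kcal/mol between the minima at the two ends of the path, in electronic energy at B3LYP-D3(BJ)/ma-def2-SVP (with p functions on hydrogen) in a conductor-like polarizable continuum model of acetonitrile. The step shows a reaction energy of -32.3 kcal/mol between the minima at the two ends of the path, in electronic energy at ωB97M-V/def2-TZVP//B3LYP-D3(BJ)/ma-def2-SVP (with p functions on hydrogen) in a conductor-like polarizable continuum model of acetonitrile.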